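We read the changing bonds off the drawing: `C[CH2:2][CH3:1].[H]/[N:9]=[N:4]\[H]>>C[CH:2]=[CH2:1].[NH2:9][NH2:4]`. Propane meets the diazene, whose two nitrogens are joined by a double bond and carry one hydrogen each. Two neighbouring carbons of propane each hand a hydrogen to a nitrogen: C2-H2 breaks, C1-H1 breaks, H2-N4 forms, H1-N9 forms. Propene and hydrazine come out. The reacting atoms form a ring of six atoms at the transition state. For the two places either side of it, each end of the path is one complex in which the molecules lie side by side.

Atom by atom, the IAO charge, at B3LYP-D3(BJ)/def2-SVP, in e at the reactant end of the path, then at the transition state, then at the product end: H2 0.12, 0.19, 0.24; C2 -0.22, -0.18, -0.11; C1 -0.38, -0.37, -0.31; H1 0.12, 0.17, 0.21; N9 -0.20, -0.34, -0.45; N4 -0.20, -0.32, -0.45. N9 is the nitrogen of the diazene that receives H1 from the terminal methyl carbon C1, and on the way to the transition state N9 has become more negative by 0.14 e: the largest such shift among the named atoms. By the transition state about half of the shift in charge on the named atoms has taken place.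

Bond by bond, the Wiberg order (IAO basis, at B3LYP-D3(BJ)/def2-SVP) at the reactant end of the path, the transition state, the product end: H2-N4 0.00, 0.57, 0.93; H1-N9 0.00, 0.42, 0.92; C2-H2 0.95, 0.36, 0.00; C1-H1 0.96, 0.52, 0.01; C2-C1 1.03, 1.30, 1.95; N4-N9 2.05, 1.36, 1.04. C2 is the middle carbon of propane, flanked by the unlabelled methyl group and by C1, and H2 is the hydrogen that it gives up to N4; among the bonds that form or break the one furthest along at the transition state is C2-H2, which breaks, at 62% of its change in bond order; the one least far along is H1-N9, which forms, at 45%. Over the bonds that form or break (H2-N4, H1-N9, C2-H2 and C1-H1), and not over those that only change their order, the synchronicity at the transition state comes to 0.90; at 1 all of them would have gone through the same share of their change in bond order. N9 is the atom at which the new bond to the former H1 and the nitrogen-nitrogen bond N4-N9 meet. The Wiberg orders of an atom's own changing bonds, summed at the reactant end of the path, then at the transition state, then at the product end: N9 (H1-N9 and N4-N9): 2.05, 1.78, 1.96, with its lowest value at the transition state.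

We close at the whiteboard with the cost of passing both hydrogens, H2 and H1, across the ring: the calculation gives a barrier of 45.1 kcal/mol in electronic energy above the separated molecules at ωB97M-V/def2-TZVP//B3LYP-D3(BJ)/def2-SVP in the gas phase.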